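The forecaster thought at once of a ring that would give up its delocalized electrons. The starting molecule is `C[c:8]1[cH:2][nH][c:3](O)[c:6]1N`, a five-membered ring with one nitrogen. C3 and C2 are the two ring carbons joined to that nitrogen. C3 bears the hydroxyl group, C2 bears a hydrogen, C6 carries the amino group and C8 the methyl group. In the product `C[C:8]1=[C:6](N)[C:3]2(O)N[CH:2]12` the new bond C3-C2 closes a three-membered ring over the nitrogen. The same bond leaves C3, C6, C8 and C2 as a four-membered ring.

How high would the climb be? The forecaster reasoned that delocalization would be lost and that two small rings would have to be paid for. It reasoned that the hydroxyl, amino and methyl groups could give back only a small part of that cost. The barrier was therefore expected to be very high.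

Where on the path would the saddle point lie? The forecaster judged that the product should lie well above the reactant. It concluded that the transition state should look like the product, with the double bond already localized. The forecaster pictured C3 and C2 starting about a ring's width apart and expected them to stand close to bonding distance at the top.

What does the geometry at the top look like? The optimised saddle point has C3-C2 measuring 1.98 Å at the transition state, and the path ends with C3-C2 measuring 1.47 Å at the product end of the path. On that distance, the blind forecast of 1.85 Å for C3-C2 at the transition state was 0.13 Å too short, which counts as a hit.

How tall is the climb? A word on conventions comes here: barriers are counted from the minimum at the reactant end of the path; unless something else is named they are given in electronic energy, in the gas phase, at ωB97M-V/def2-TZVP//B3LYP-D3(BJ)/def2-SVP. Closing the bond costs a 93.0 kcal/mol barrier in electronic energy above the minimum at the reactant end of the path at ωB97M-V/def2-TZVP//B3LYP-D3(BJ)/def2-SVP in the gas phase. The blind forecast of 72.0 kcal/mol for the barrier in electronic energy above the minimum at the reactant end of the path at ωB97M-V/def2-TZVP//B3LYP-D3(BJ)/def2-SVP in the gas phase was 21.0 kcal/mol too low. The calculation also yields a reaction energy in electronic energy between the minima at the two ends of the path at ωB97M-V/def2-TZVP//B3LYP-D3(BJ)/def2-SVP in the gas phase that comes to 66.7 kcal/mol.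

How is the charge spread over the two carbons that join? For what follows, the charges are IAO charges and the bond orders are of Wiberg's kind, in the IAO basis, at B3LYP-D3(BJ)/def2-SVP. The hydroxyl-bearing carbon starts with 0.26 e on C3 at the reactant end of the path and has 0.37 e on C3 at the transition state. Its partner goes from -0.14 e on C2 at the reactant end of the path to -0.33 e on C2 at the transition state.

How do the bonds stand at the top? The computed structure has a bond order of 0.48 for C3-C2, and C3-C2 stands at 45% of its change in bond order. Around the four-membered ring there are a bond order of 0.98 for C3-C6, a bond order of 1.73 for C6-C8 and a bond order of 0.99 for C8-C2. As for the course of the path, along the path the bonds change in one stage. That leaves the place of the saddle point: the blind forecast that the transition state would be late does not hold: the saddle point is central.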